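Seeing the two structures side by side, the forecaster thought of an acyl transfer within one molecule. Let us put them on the board ourselves. The reactant is `C[C:8](=[O:1])[C:2](N)(N)[C:9](C)=O`, the product `C[C:8]([O:1][C:9](C)=O)=[C:2](N)N`. In the reactant C2 carries two amino groups and two acetyl groups, one through C8 and one through C9. In the product C9 sits on O1. So C2-C9 breaks and C9-O1 forms. The drawing also shows that C2-C8 rises to a double bond and that C8-O1 drops to a single bond. The four atoms O1, C8, C2 and C9 make up the ring of the transition state.

Now the reasoning from the structures alone. The forecaster reasoned that the two amino groups would stabilise C2 as the acetyl group leaves. It thought that the nitrogen lone pairs would also conjugate with the developing double bond. The forecaster judged O1 to be a weak nucleophile toward an acyl carbon, and it held that the four-membered arrangement would make the attack on C9 geometrically awkward. The barrier was therefore expected to stay a serious one despite the help from nitrogen. For the geometry, the forecaster pictured the breaking carbon-carbon bond as stretched beyond a normal single bond. It expected the forming carbon-oxygen bond to be still long, with both bonds partially made. The transition state should then be central.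

We turn to the calculation, geometry before anything else. The saddle point shows lengths of 1.81 Å for C9-O1 and 2.09 Å for C2-C9 at the transition state. To read how the bonding has shifted we need a convention: charges are IAO charges and bond orders are Wiberg bond orders in the IAO basis, at B3LYP-D3(BJ)/def2-SVP on the data set's geometries. The calculation gives a bond order of 0.47 for C9-O1 at the transition state and a bond order of 0.35 for C2-C9. The other two ring bonds show a bond order of 1.21 for C2-C8 and a bond order of 1.32 for C8-O1. On how much of its change each bond has made: C9-O1 has made 46% of its change in bond order, and C2-C9 has made 62% of its change in bond order. As an average, the two forming and breaking bonds have made 54% of their change in bond order on average. For the charges the calculation gives C9 with a charge of 0.42 e, C2 with a charge of 0.11 e and O1 with a charge of -0.44 e.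

Next we ask how high this saddle point stands. For the energies, barriers are counted from the reactant as the data set optimised it on its own; unless something else is named they are given in electronic energy, in the gas phase, at B3LYP-D3/TZVP. The energies are the RGD1 data set's own, at B3LYP-D3/TZVP; the set assigned the saddle point to this reaction with a trained classifier and reports no path followed from it at a DFT level; bond orders and charges are ours, at B3LYP-D3(BJ)/def2-SVP on the data set's geometries. The calculation gives a 48.1 kcal/mol barrier in electronic energy at B3LYP-D3/TZVP in the gas phase (above the reactant as the data set optimised it on its own). Between the two sides it gives a reaction energy of -1.4 kcal/mol in electronic energy at B3LYP-D3/TZVP in the gas phase (between the molecules of the two sides, each as the data set optimised it on its own). For the back reaction it gives a reverse barrier of 49.4 kcal/mol in electronic energy at B3LYP-D3/TZVP in the gas phase (above the product as the data set optimised it on its own).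

Now we go through the guesses one at a time. On the forming bond, the blind forecast of 1.90 Å for C9-O1 at the transition state came out 0.09 Å too long, which counts as a hit. On the breaking bond, the forecast of 2.05 Å for C2-C9 came out 0.04 Å too short, which counts as a hit. On the look of the saddle point, the blind forecast that the transition state would be central holds: the saddle point is central. On the height, the blind forecast of 36.0 kcal/mol for the barrier in electronic energy at B3LYP-D3/TZVP in the gas phase (above the reactant as the data set optimised it on its own) came out 12.1 kcal/mol too low.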